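Here is the forecaster's first thought on seeing `[C@@H]1(C)[C@]23O[C@](C=C([C@@H]2[C@@H]([CH2:1]1)O)C)(C(=C(C)C)C3)O.O=C1c2ccccc2C(=O)[N:7]1[O:3]>>C(C)(C)=C1C[C@]23[C@H]([CH:1][C@@H](O)[C@H]2C(=C[C@@]1(O)O3)C)C.[OH:3][N:7]1C(=O)c2c(C1=O)cccc2`: the radical left on C1 should get no help from a neighbouring pi system or lone pair. As drawn, the step is a hydrogen atom transfer to the phthalimide N-oxyl radical. The forecaster saw the drawings, the bonds that change, the method and what was asked, and no number.

Now think along with it, one question at a time. What should the surroundings of C1 do? The forecaster reasoned that the hydroxyl group on the adjacent carbon should be slightly electron-withdrawing. That pull should mildly disfavour the step, since an electrophilic oxyl radical should prefer electron-rich hydrogens.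

What about the bonds themselves? The forecaster argued that the new oxygen-hydrogen bond should be clearly weaker than the carbon-hydrogen bond lost from C1. It concluded that the step should cost energy, and that much of this cost should carry straight into the barrier.

And the vibrations? The forecaster reasoned that zero-point loss of the stretching mode should lower the barrier, while thermal and entropic terms should raise it slightly. The forecaster then guessed one figure for the barrier.

What should the transition state look like? The forecaster reasoned that a step costing energy should have a transition state close to the product side, so the hydrogen should sit closer to O3 than to C1. The forecaster then guessed a length for each of C1-H1 and H1-O3.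

Keep those expectations in mind as you turn to the calculation. The measure is gas-phase free energy (1 atm, 298 K, Grimme's treatment of low modes), from the complex of the two partners. The source of both geometries and energies is OrbMol v2 (a neural network potential). The potential mimics ωB97M-V with def2-TZVPD. The electronic energies were corrected by a small network trained on related steps at the potential's target DFT level.

What does the step cost overall? The first energy to look at is an energy of reaction of 8.8 kcal/mol between the path's two minima, the products lying together as one complex. And how high is the step? The optimised structures give a barrier of 23.7 kcal/mol. The blind forecast of 18.0 kcal/mol for the barrier ended up 5.7 kcal/mol too low. The barrier counts from one conformer and arrangement of the partners, and a lower one is not ruled out.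

Now look at the atoms. Inside the imide you find an N7-O3 length of 1.25 Å at the path's start, N7-O3 measuring 1.33 Å in the transition state and N7-O3 measuring 1.36 Å at the end of the path.

What about the bond that breaks? The reactant has a C1-H1 separation of 1.09 Å at the reactant end, and the saddle point has C1-H1 at 1.35 Å in the transition structure. The forecast of 1.36 Å for C1-H1 ended up 0.01 Å too long.

And the bond that forms? The product has an H1-O3 separation of 0.99 Å at the end of the path, and the saddle point has H1-O3 at 1.20 Å in the transition structure. The forecast of 1.20 Å for H1-O3 came out right to the printed digit. A hydrogen bond that is not drawn joins the former H1 to a hydroxyl oxygen (two bonds from C1) at the end. The drawing leaves out a hydrogen bond from a hydroxyl hydrogen that stays on its atom to a carbonyl oxygen (two bonds from N7), present at all three points. The thermal terms were taken from the uncorrected potential.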